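Student: If all I have are the structures of this step, how close can I get to its barrier and to the look of its transition state?

Tutor: Let us begin with what the forecaster had in hand. It could see the structures, the bonds that change, the level and the medium, and it saw no number of the calculation. The reaction as drawn is `O[C:9](O)=[O:8].C#[C:7][C:4](C)=O>>C#[C:7][C:9](O)(O)[O:8][C:4](C)=O`. Partner A is `C#[C:7][C:4](C)=O`, which bears C4 and C7, and partner B is `[O:8]=[C:9](O)O`, which bears O8 and C9. In partner A, C4 carries the methyl group and the ketone oxygen, and C7 is the inner carbon of the alkyne. In partner B, C9 carries two hydroxyl groups and the doubly bonded O8. Two bonds form, C7-C9 and C4-O8, and one breaks, C4-C7, while C9-O8 drops to a single bond. In the product, C9 bears C7, two hydroxyl groups and O8, and O8 links C9 to C4. The reacting atoms C4, C7, C9 and O8 form a ring of four atoms at the transition state.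

Now follow the reasoning from there. The forecaster pictured a concerted four-center exchange. It reasoned that nothing in the structures offers a proton relay or a nucleophilic catalyst. The forecaster pictured O8 attacking C4 and C7 migrating from C4 to C9 in one cyclic array. It thought the alkynyl group a good migrating group. It reasoned that the two hydroxyl groups on C9 would push electron density onto O8 and make C9 a poorer electrophile for C7. The forecaster concluded that the two forming bonds should be unequal at the transition state, with C4-O8 the shorter and C7-C9 the longer. It expected the transition state to sit centrally between the complex and the product. The forecaster reasoned about the barrier from an uncatalyzed four-center rearrangement that has to break a strong carbon-carbon sigma bond.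

Now we can turn to the calculation, one item at a time, and geometry comes first. Take the new carbon-oxygen bond. The calculation has C4-O8 measuring 1.55 Å at the transition state, and the forecast of 1.85 Å for C4-O8 came out 0.30 Å too long. For comparison, the same bond has C4-O8 measuring 1.34 Å at the product end of the path.

Now the new carbon-carbon bond. C7-C9 measuring 2.01 Å at the transition state stands in the optimised structure. The forecast of 2.10 Å for C7-C9 came out 0.09 Å too long, which counts as a hit. Set beside that, there is C7-C9 measuring 1.49 Å at the product end of the path.

The remaining bond is C4-C7. The computed geometry has C4-C7 measuring 1.45 Å at the reactant end of the path and C4-C7 measuring 1.93 Å at the transition state.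

Lengths are one measure of all this, and bond orders are another. Here bond orders are Wiberg bond orders in the IAO basis and charges are IAO charges, at B3LYP-D3(BJ)/def2-SVP. The bonds of the ring show C4-O8 with a bond order of 0.69 at the transition state, C7-C9 with a bond order of 0.35 and C4-C7 with a bond order of 0.44. The old carbonyl link of partner B appears as C9-O8 with a bond order of 1.09. Put as progress, C4-O8 has made 62% of its change in bond order, C4-C7 has made 59% of its change in bond order, and C7-C9 has made 36% of its change in bond order. On average the three forming and breaking bonds stand at 52% of their change in bond order, and the calculation adds a synchronicity of 0.85 at the transition state. Along the path the bonds change in one stage.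

Next, the position along the path. The blind forecast that the transition state would be central holds: the transition state is central.

What remains is the energy of all this. Unless something else is named, an energy here is an electronic energy at M06-2X/def2-TZVP on geometries from B3LYP-D3(BJ)/def2-SVP in the gas phase, and a barrier is counted from the complex of the two partners. Look at the two partners one by one. The electronic distortion energy of partner A at B3LYP-D3(BJ)/def2-SVP in the gas phase, 53.9 kcal/mol, is larger than that of partner B, 24.8 kcal/mol. Once distorted, the partners meet with an electronic interaction energy of -24.0 kcal/mol between the two distorted partners at the transition state at B3LYP-D3(BJ)/def2-SVP in the gas phase. Across the whole step, the calculation has a reaction energy of 9.4 kcal/mol in electronic energy between the minima at the two ends of the path at M06-2X/def2-TZVP//B3LYP-D3(BJ)/def2-SVP in the gas phase.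

That leaves the climb itself. One count of it is a barrier in electronic energy above the separated molecules at B3LYP-D3(BJ)/def2-SVP in the gas phase that comes to 54.6 kcal/mol. The other count is a barrier in electronic energy above the complex of the two partners at M06-2X/def2-TZVP//B3LYP-D3(BJ)/def2-SVP in the gas phase that comes to 67.0 kcal/mol. The blind forecast of 48.0 kcal/mol for the barrier in electronic energy above the complex of the two partners at M06-2X/def2-TZVP//B3LYP-D3(BJ)/def2-SVP in the gas phase came out 19.0 kcal/mol too low.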